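What goes into each of the two reactions drawn next, which bonds form and break in each, and what does the calculation find for each on the way from the starting molecule to the saddle point?

The first reaction is `C[CH2:8][CH:9](O)[NH:12][N:13]=O>>[H]/[N:12]=[CH:9]/O.C[CH2:8][N:13]=O`, and the second reaction is `N[C:7](N)([NH:3][CH3:6])[CH3:10]>>N[C-:7](N)[NH+:3]=[CH2:6].[CH4:10]`.

One molecule goes into the first reaction, `C[CH2:8][CH:9](O)[NH:12][N:13]=O`. It is a short chain. An unlabelled methyl group is joined to the methylene carbon C8, and C8 is joined to C9. C9 carries one hydrogen and a hydroxyl group, and its remaining bond goes to the nitrogen N12. N12 carries one hydrogen and is joined to N13, the nitrogen of a nitroso group, which is double-bonded to an oxygen. Counted off the drawing, the molecule has eight bonds to hydrogen: three in the methyl group, two on C8, one on C9, one on the hydroxyl oxygen and one on N12.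

Four bonds change. C8-N13 forms, and with it the ethyl group comes to sit on the nitroso nitrogen. C9-C8 breaks, and C9 is parted from the ethyl group. N12-N13 breaks, and the nitroso group is parted from N12. C9-N12 rises to a double bond. The reacting atoms C8, C9, N12 and N13 form a ring of four atoms at the saddle point, and every one of them is carbon or nitrogen. All eight hydrogens stay on the atoms that carry them at the start. Two molecules come out. `[H]/[N:12]=[CH:9]/O` keeps C9 with its hydrogen and its hydroxyl group, now double-bonded to N12, which still carries its hydrogen. `C[CH2:8][N:13]=O` is the ethyl group bound through C8 to N13 of the nitroso group. The carbon-nitrogen double bond and the link from the ethyl group to the nitroso nitrogen are there at the end and were not there at the start.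

Each barrier is counted from the minimum at the reactant end of the path; all stand at ωB97M-V/def2-TZVP on geometries from B3LYP-D3(BJ)/def2-SVP in the gas phase. A frequency calculation at B3LYP-D3(BJ)/def2-SVP gives the zero-point and thermal terms; the temperature is 298.15 K. From electronic energy to free energy, the first reaction's barrier in kcal/mol reads 78.4 (electronic energy), 75.4 (zero-point energy added), 75.5 (enthalpy), 75.3 (free energy, harmonic, 1 atm), 75.4 (free energy, low modes after Grimme, 1 M).

One molecule goes into the second reaction too, `N[C:7](N)([NH:3][CH3:6])[CH3:10]`. Its centre is the carbon C7, which has four substituents and no hydrogen: two unlabelled amino groups, the methyl group C10, and the nitrogen N3. N3 carries one hydrogen and the methyl carbon C6, and H6 is one of the three hydrogens on C6. The drawing shows eleven bonds to hydrogen: three on C10, three on C6, one on N3 and two on each amino nitrogen.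

C6-H6 breaks, C7-C10 breaks, and C10-H6 forms. H6 goes from the carbon C6 to the carbon C10, and C10 leaves C7 with four hydrogens around it. Two molecules come out. `[CH4:10]` is methane, built from C10, its three old hydrogens and H6. `N[C-:7](N)[NH+:3]=[CH2:6]` holds the rest: C7 keeps both amino groups and N3 and is drawn with a negative formal charge, N3 keeps its hydrogen and is drawn with a positive formal charge, and C6, now a methylene group, is drawn with a double bond to N3. New at the end are methane, the double bond at N3 and the pair of formal charges.

From electronic energy to free energy, the second reaction's barrier in kcal/mol reads 77.9 (electronic energy), 71.5 (zero-point energy added), 72.1 (enthalpy), 70.8 (free energy, harmonic, 1 atm), 70.9 (free energy, low modes after Grimme, 1 M). From 1 atm to 1 M neither free-energy barrier moves: in each reaction one species becomes one saddle point. What is left of the last step once the standard state is set aside, +0.1 in the first reaction and +0.1 kcal/mol in the second, is the low modes' treatment after Grimme.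

Side by side, the drawings show likenesses. Each starting molecule is an open chain with no ring and no formal charge. In each, a carbon-carbon bond is cut at a carbon that bears nitrogen, and the carbon that departs finds a new partner in the same step. The drawings also show differences. The first starting molecule contains oxygen, in a hydroxyl and a nitroso group; the second contains carbon, nitrogen and hydrogen alone. The first reaction cuts a nitrogen-nitrogen bond, and the second has none to cut. The products of the first reaction are drawn without formal charges; one product of the second is drawn with two. In the first reaction the departing carbon C8 picks up a nitrogen, N13. In the second reaction the departing carbon C10 picks up a hydrogen, H6.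

Read off the two lists of changing bonds, in the second reaction a hydrogen is among the atoms whose bonds form or break, in the first reaction none is; both start from one molecule and end as more than one. Between the nitroso shift and the departure of methane, in electronic energy the two barriers lie within 1.0 kcal/mol of each other; in free energy (low modes after Grimme, 1 M) the first reaction's is the higher by 4.5 kcal/mol. For the two starting molecules and their saddle points, adding zero-point energy moves the second reaction's barrier by -6.4 and the first reaction's by -3.0 kcal/mol: the second reaction's step is the lower by 3.4 kcal/mol. On the side of the bonds to hydrogen, above 2,500 cm-1 the first reaction has eight modes in the reactant and eight at the saddle point, the second eleven and ten; in both the first count equals the number of bonds to hydrogen atoms. Sorted into two groups of motions, of the two zero-point steps the modes above 2,500 cm-1 give +0.1 in the first reaction and -4.2 kcal/mol in the second, 4.3 kcal/mol apart, the lower in the second reaction; all other modes together give -3.1 in the first and -2.2 kcal/mol in the second. For a pair made up like the present one, the zero-point step is the lower where a hydrogen is among the atoms whose bonds form or break, as in 78 of 100 pairs of this kind. In the second reaction the bond to hydrogen that is being broken has lost its stiff stretch at the saddle point: that motion has become the way over the barrier; half a quantum of a stretch near 3,000 cm-1, some 4 kcal/mol, is no longer there to be paid. Now each reaction beside others of its own kind: the first reaction's zero-point step, -3.0 kcal/mol, lies between the first and the last tenth of the 2,894 reactions from one molecule with no hydrogen among the atoms whose bonds form or break, whose changing bonds close a ring of four: median -1.9, first and last tenth -3.3 and -0.8 kcal/mol. For the departure of methane, among the 830 reactions from one molecule, where a hydrogen goes from carbon to carbon, the zero-point step has a median of -3.7 and its first and last tenth at -5.2 and -2.7 kcal/mol: the second reaction's, -6.4 kcal/mol, lies below the first.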